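`[H]/N=[c:7]1\[n:1][c:4](C)[c:9]1=O`

Four atoms make up the ring in which everything happens: N1, C4, C9 and C7. In the starting material `[H]/N=[c:7]1\[n:1][c:4](C)[c:9]1=O` they are joined one to the next, N1 to C4, C4 to C9, C9 to C7 and C7 back to N1. C4 carries a methyl group, C9 carries the carbonyl oxygen, and C7 carries the imine nitrogen with its hydrogen outside the ring. The product `C[C:4]([N:1]=[C:7]=N)=[C:9]=O` is an open chain. To get there, C9-C7 breaks. C9, still attached to its oxygen and to C4, ends up as the middle carbon of a ketene unit. C7 ends up between two nitrogens, N1 on one side and the former imine nitrogen on the other, with a double bond drawn to each. At the saddle point the reacting atoms form a ring of four atoms, the same four that were named above.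

The saddle point and the minima on both sides of it were optimised at B3LYP-D3(BJ)/def2-SVP; every other level is a single point on those geometries. For somebody who wants to use such a barrier, the open questions are practical ones. How high is the climb to open this ring? How much does the number move when the level changes? Does the reaction energy move as well?

To fix the terms, energies are given in electronic energy at B3LYP-D3(BJ)/def2-SVP in the gas phase, unless something else is named, and a barrier is counted from the minimum at the reactant end of the path.

The shifts come before the barriers themselves. Going to the level that has the same name apart from the dispersion term, set against B3LYP-D3(BJ)/def2-SVP, B3LYP/def2-SVP//B3LYP-D3(BJ)/def2-SVP moves the barrier, counted from the minimum at the reactant end of the path, by 0.3 kcal/mol, which counts as about the same, both in electronic energy in the gas phase. Going on to the third level, set against B3LYP-D3(BJ)/def2-SVP, M06-2X/def2-TZVP//B3LYP-D3(BJ)/def2-SVP raises the barrier, counted from the minimum at the reactant end of the path, by 4.0 kcal/mol, both in electronic energy in the gas phase.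

Now the climb itself, taken through the levels in that order. According to the calculation, the barrier in electronic energy above the minimum at the reactant end of the path in the gas phase, always with the saddle point and the minima on both sides as optimised at B3LYP-D3(BJ)/def2-SVP, comes to 35.5 kcal/mol at B3LYP-D3(BJ)/def2-SVP, 35.8 kcal/mol at B3LYP/def2-SVP and 39.5 kcal/mol at M06-2X/def2-TZVP.

What remains is the balance between the closed ring and the open chain. At the geometry's own level the calculation gives a reaction energy of -2.2 kcal/mol in electronic energy between the minima at the two ends of the path at B3LYP-D3(BJ)/def2-SVP in the gas phase. The next level in the series gives a reaction energy of -2.4 kcal/mol in electronic energy between the minima at the two ends of the path at B3LYP/def2-SVP//B3LYP-D3(BJ)/def2-SVP in the gas phase. The third level gives a reaction energy of -0.7 kcal/mol in electronic energy between the minima at the two ends of the path at M06-2X/def2-TZVP//B3LYP-D3(BJ)/def2-SVP in the gas phase.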